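`FC(F)(F)O/[CH:8]=[CH:2]/[CH2:9][B:4](F)F`

Bonds B4-C8 and B4-C9 are the ones you have to watch in `FC(F)(F)O/[CH:8]=[CH:2]/[CH2:9][B:4](F)F>>FC(F)(F)O[C@H:8]([B:4](F)F)[CH:2]=[CH2:9]`. The step drawn here, read from left to right, is a 1,3-borotropic shift of an allylboron compound. Which of the two is new on the product side? B4-C8 forms, and B4-C9 breaks. What do you have on the reactant side? You have a chain of three carbons, C9, C2 and C8. C9 is a methylene carbon carrying the boron atom B4, and B4 carries two fluorine atoms. C2 and C8 are joined by a double bond, drawn trans, and each of them carries one hydrogen. On C8 sits a trifluoromethoxy group, bonded through its oxygen. And on the product side? Boron B4 passes from C9 to C8 with its fluorine atoms. C8 now has four different partners: one hydrogen, the oxygen of the trifluoromethoxy group, B4 and C2. You can read C8 as a stereocentre, drawn with one definite configuration. What becomes of the double bond? C2-C8 drops to a single bond, and C9-C2 rises to a double bond. C9 ends as a terminal methylene group, with two hydrogens. By reaction energy is meant the difference between the reactant and the product, each at its lowest located minimum; electronic energies in the gas phase are used throughout; both levels are run on one set of geometries, from B3LYP-D3(BJ)/def2-SVP. The reaction energy of this step is 6.1 kcal/mol at B3LYP/def2-SVP, 4.9 kcal/mol at B3LYP-D3(BJ)/def2-SVP: a shift of -1.2 kcal/mol. Among the 211 steps counted for this class, the median shift is -1.9 kcal/mol and eight of ten fall between -2.9 kcal/mol and -0.8 kcal/mol; among those counted, this step lies inside that span. As to a further step of the class, the class's rule gives its reaction energy at B3LYP-D3(BJ)/def2-SVP as the one at B3LYP/def2-SVP less 1.9 kcal/mol, usually to within 1.1 kcal/mol, as far as that span reaches from the median; what the margin covers is the shift's spread among the counted steps, not the error of either level. Worked on this step, 6.1 kcal/mol less 1.9 kcal/mol makes 4.2 kcal/mol, against 4.9 kcal/mol at B3LYP-D3(BJ)/def2-SVP; the difference, 0.7 kcal/mol, is inside the margin.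

How often such an estimate holds was counted on some computed cases of the class; for further cases it may hold less often.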